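Two bonds have to be made in `O=c1o[c:2](C(F)(F)F)[cH:1][cH:4][cH:8]1.CS[C:9]#[CH:3]>>CS[C:9]1=[CH:3][C@@H:8]2C(=O)O[C@@:2]1(C(F)(F)F)[CH:1]=[CH:4]2`: C8-C3 and C2-C9. As drawn, from left to right, this step is a Diels-Alder reaction of a 2-pyrone with an alkyne. The drawing shows no bond broken outright; beyond the two new bonds, its changes are changes of bond order. Two molecules stand on the left. `O=c1[cH:8][cH:4][cH:1][c:2](C(F)(F)F)o1` is a six-membered cyclic ester with a trifluoromethyl group on its ring, and `[CH:3]#[C:9]SC` is a terminal alkyne with a methylthio group on its inner carbon. One molecule stands on the right: `CS[C:9]1=[CH:3][C@H:8]2[CH:4]=[CH:1][C@:2]1(C(F)(F)F)OC2=O`, a bicyclic lactone. In the pyrone, C2 carries the trifluoromethyl group and C8 carries a hydrogen. In the alkyne, C9 carries the methylthio group and C3 carries a hydrogen. The new bond C2-C9 joins the two carbons that bear these groups, and the new bond C8-C3 joins the two that bear hydrogen. In the former pyrone ring, C1-C2 drops to a single bond, C8-C4 drops to a single bond, and C4-C1 rises to a double bond. The triple bond C3-C9 of the alkyne drops to a double bond. C2 and C8 are the bridgeheads of the product and its two stereocentres. Three bridges link them: C1 with C4, C3 with C9, and the ring oxygen with the carbonyl carbon. Both reaction energies are differences between the separate, relaxed molecules of the two sides, product side less reactant side; throughout this class two molecules become one; a single level serves throughout, B3LYP-D3(BJ)/def2-SVP in the gas phase, for geometries and harmonic frequencies too. In electronic energy the reaction energy is -38.9 kcal/mol, with zero-point energy -35.0 kcal/mol: this step's correction comes to +3.9 kcal/mol. Joining two molecules into one turns part of their free motion into vibrations; each vibration holds zero-point energy even at absolute zero, and the product side carries more of that energy. Leaving the class aside and counting all 22,029 computed steps in which two molecules become one, none larger than 28 non-hydrogen atoms, +4.5 kcal/mol is the median correction, and from +3.4 kcal/mol to +5.6 kcal/mol lie four in five; where no class is known, add 4.5 kcal/mol to the electronic reaction energy and keep a margin of 1.1 kcal/mol. That count is mostly of cycloadditions, though, and a whole class of any kind can lie outside its margin. The 389 steps counted for this class have their median correction at +4.1 kcal/mol, and four in five of the corrections lie between +3.7 kcal/mol and +4.6 kcal/mol; this step's own correction lies inside that range. On a further step of the class the estimate of the reaction energy with zero-point energy is its electronic reaction energy plus 4.1 kcal/mol, give or take 0.5 kcal/mol, that range's farthest reach from its median; both margins are on the correction between the two kinds of energy, neither on the level's own error. For this step the count of molecules alone leads to -34.4 kcal/mol, the calculation to -35.0 kcal/mol: a gap of 0.6 kcal/mol, inside the count's margin of 1.1 kcal/mol. The class's rule yields -38.9 kcal/mol plus 4.1 kcal/mol, that is -34.8 kcal/mol, and leaves 0.2 kcal/mol to the computed -35.0 kcal/mol: inside the class's margin of 0.5 kcal/mol; on this step the class's rule is the closer of the two.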